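Notes to self, one step to keep in my head: `Clc1ccc([N:5]=[N+:1]=[N-:3])cc1.O=C1OC(=O)[CH:9]=[CH:7]1>>O=C1OC(=O)[C@H:9]2[N:3]=[N:1][N:5](c3ccc(Cl)cc3)[C@@H:7]12`.

On first sight the forecaster pictured the azide as the dipole and the ring alkene as its target. The step drawn here, read from left to right, is a 1,3-dipolar cycloaddition of an azide to an alkene. Partner A is `[N-:3]=[N+:1]=[N:5]c1ccc(Cl)cc1`, which bears N1, N3 and N5, and partner B is `O=C1[CH:7]=[CH:9]C(=O)O1`, which bears C7 and C9.

Reading the drawing: the azide chain runs N5, N1, N3. The chlorophenyl ring sits on N5, and N3 is the open terminus. C7 and C9 are the two alkene carbons of the five-membered anhydride ring, and each is joined to a carbonyl carbon. Two bonds form, N5-C7 and N3-C9. C7-C9 drops to a single bond, and so does N5-N1. The product carries a new five-membered ring fused to the anhydride ring.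

Now the forecast, barrier part. The forecaster judged that the main frontier contact would run from the highest occupied orbital of the azide to the low empty orbital of the anhydride. The forecaster argued that the two flanking carbonyls and the ring should make this alkene a readier target than a simple alkene. The chlorine was thought to draw some density from N3 and to slow the attack slightly. The forecaster reasoned from these points to one figure for the barrier above the separated molecules.

Then the geometry. The forecaster reasoned that the two alkene carbons were alike and that any difference between the forming bonds would come from the azide. It mistook N3 for the nucleophilic end, which in an azide is the substituted nitrogen, here N5, and thought that N3 would attack and that N5 would lag because of its aryl group. The forecaster expected N3-C9 to be the shorter of the two at the saddle point and N5-C7 the longer. The forecaster concluded that the saddle point would be early, with both distances still well above their product values and the alkene carbons only slightly pyramidalized.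

Energies now. Unless something else is named, an energy here is an electronic energy with zero-point energy at ωB97M-V/def2-TZVP on geometries from B3LYP-D3(BJ)/def2-SVP in the gas phase and a barrier is counted from the separated molecules. Overall the calculation puts the step at a reaction energy of -20.8 kcal/mol in electronic energy with zero-point energy between the separate, relaxed molecules of the two sides at ωB97M-V/def2-TZVP//B3LYP-D3(BJ)/def2-SVP in the gas phase. On the geometry level itself, and before any zero-point correction, the step has a barrier that comes to 10.4 kcal/mol in electronic energy above the separated molecules at B3LYP-D3(BJ)/def2-SVP in the gas phase.

Does the medium move anything? At B3LYP-D3(BJ)/def2-SVP, in electronic energy, the SMD (solvation model based on density) continuum model of acetonitrile in place of the gas phase moves the barrier, counted from the separated molecules, by 0.3 kcal/mol: the two values count as about the same. For the other solvent, at B3LYP-D3(BJ)/def2-SVP, in electronic energy, the SMD (solvation model based on density) continuum model of toluene in place of the gas phase moves the barrier, counted from the separated molecules, by 0.1 kcal/mol: the two values count as about the same.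

Getting both partners into shape has a price. The electronic distortion energy of partner A at B3LYP-D3(BJ)/def2-SVP in the gas phase, 23.4 kcal/mol, is larger than that of partner B, 9.2 kcal/mol. Against that stands an electronic interaction energy of -22.1 kcal/mol between the two distorted partners at the transition state at B3LYP-D3(BJ)/def2-SVP in the gas phase.

Now the barrier across levels. Keeping the structures of the saddle point and of the minima on both sides as B3LYP-D3(BJ)/def2-SVP gave them, the barrier in electronic energy with zero-point energy above the separated molecules in the gas phase is 11.2 kcal/mol at B3LYP-D3(BJ)/def2-SVP, 18.4 kcal/mol at B3LYP/6-31G(d), 10.0 kcal/mol at B3LYP-D3(BJ)/6-31G(d), 16.4 kcal/mol at ωB97X-D/6-311+G(d,p) and 17.0 kcal/mol at ωB97M-V/def2-TZVP. The blind forecast of 18.0 kcal/mol for the barrier in electronic energy with zero-point energy above the separated molecules at ωB97M-V/def2-TZVP//B3LYP-D3(BJ)/def2-SVP in the gas phase was 1.0 kcal/mol too high, which counts as a hit.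

On to the saddle point, and the nitrogen-carbon contacts one at a time. The optimised structure has N3-C9 measuring 2.07 Å at the transition state. The forecast of 2.15 Å for N3-C9 was 0.08 Å too long, which counts as a hit. The second contact comes out with N5-C7 measuring 2.05 Å. The forecast of 2.35 Å for N5-C7 was 0.30 Å too long.

Last question: how far along is the whole thing at that point? Bond orders are Wiberg bond orders in the IAO basis, at B3LYP-D3(BJ)/def2-SVP. The forming bonds stand at an N3-C9 bond order of 0.41 at the transition state and an N5-C7 bond order of 0.38. The bonds of the old framework stand at an N5-N1 bond order of 1.38, a C7-C9 bond order of 1.40 and an N3-N1 bond order of 2.08. The path runs in one stage, and along the path N3-C9 and N5-C7 change together. At the transition state, N3-C9 and N5-C7 are about equally far along. The two forming bonds have made 40% of their change in bond order on average at the transition state. The blind forecast that the transition state would be early does not hold: the saddle point is central.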